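`C/[N:3]=[N:7]/[N:9](C)[C:8](=O)O`

Question: how high is the barrier for moving C8 from N9 to the neighbouring N7 in this molecule, and how close does a card of related reactions come to it?

What can be said about this barrier before anything is computed for this molecule? The drawings come first. The reactant is `C/[N:3]=[N:7]/[N:9](C)[C:8](=O)O`. It holds a chain of three nitrogen atoms: N3 carries a methyl group and is drawn with a double bond to N7, N7 is joined by a single bond to N9, and N9 carries a second methyl group and the carboxylic acid carbon C8. The product is `C/[N:3]=[N+:7](\[C:8](=O)O)[N-:9]C`. There C8 stands on the middle nitrogen N7, which is drawn with a positive formal charge, and N9 keeps its methyl group and is drawn with a negative formal charge. Two bonds tell the event: C8-N7 forms and N9-C8 breaks. C8 moves from N9 to the adjacent atom N7, and a neutral molecule turns into one with separated formal charges. The chain of three nitrogen atoms stays joined on both sides of the arrow.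

How high is the climb for such a shift? For what comes next, the level is ωB97M-V/def2-TZVP//B3LYP-D3(BJ)/def2-SVP in the gas phase and the energies are given in electronic energy, unless something else is named; a barrier is counted from the minimum at the reactant end of the path. For this molecule the path leads over a 63.3 kcal/mol barrier in electronic energy above the minimum at the reactant end of the path at ωB97M-V/def2-TZVP//B3LYP-D3(BJ)/def2-SVP in the gas phase. Where does the charge-separated product lie? The two ends of the path are separated by a reaction energy of 38.7 kcal/mol in electronic energy between the minima at the two ends of the path at ωB97M-V/def2-TZVP//B3LYP-D3(BJ)/def2-SVP in the gas phase. As for the place of the top along the path, the saddle point is late.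

Now the second part of the question: what does the class offer to somebody who has the drawings alone?

What makes these reactions one class: C8-N7 forms, N9-C8 breaks, and N7-N3 changes its bond order; one reactant molecule; the RGD1 data set, computed anew at B3LYP-D3(BJ)/def2-SVP. Nothing else is shared by rule. The numbers of the class are counted over 38 of the reactions of this class from the RGD1 data set that we have computed anew, each with a path of our own that joins its two ends.

The anchor of the card is a median barrier of the class of 57.8 kcal/mol in electronic energy above the minimum at the reactant end of the path. Beside it stands a median reaction energy of the class of 20.4 kcal/mol in electronic energy. How close does the card come for the molecule at hand? Here the class card's estimate of 57.2 kcal/mol for the barrier in electronic energy above the minimum at the reactant end of the path at ωB97M-V/def2-TZVP//B3LYP-D3(BJ)/def2-SVP in the gas phase, made without this reaction, came out 6.1 kcal/mol too low. How far off is the card when it is tried on its own set? That test yields a mean absolute error of 16.0 kcal/mol for the card's own estimate of the barrier in electronic energy (the median of the other members), each member left out in turn.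

Which distances go with the saddle point? For the forming bond the card holds a median C8-N7 length of 1.72 Å at the transition states of the class and a 90th-percentile C8-N7 length of 2.02 Å. For the breaking bond it holds a 10th-percentile N9-C8 length of 1.58 Å and a 90th-percentile N9-C8 length of 2.02 Å. Applied to the forming bond of this molecule, the class card's estimate of 1.73 Å for C8-N7 at the transition state, made without this reaction, came out 0.15 Å too long. For the breaking bond, the class card's estimate of 1.75 Å for N9-C8 at the transition state, made without this reaction, came out 0.01 Å too long. In the optimised saddle point of this reaction itself, N9-C8 at the transition state, 1.74 Å, is longer than C8-N7, 1.58 Å.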